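Bonds to sort out in `C[O:4][C:6]CF.C[SiH:9](C)C>>C[O:4][C@H:6](CF)[Si:9](C)(C)C`: C6-Si9, C6-H9 and Si9-H9.

The step drawn here, read from left to right, is an insertion of a singlet carbene into the Si-H bond of a hydrosilane.

The left side holds two molecules. One is the carbene `C[O:4][C:6]CF`, fluoromethyl(methoxy)carbene: as drawn, C6 has two neighbours, the methoxy oxygen O4 and the carbon of a fluoromethyl group. The other is trimethylsilane `C[SiH:9](C)C`, where Si9 carries three methyl groups and the hydrogen H9. The right side holds one molecule, `C[O:4][C@H:6](CF)[Si:9](C)(C)C`. New in it are C6-Si9 and C6-H9; Si9-H9 is gone, and H9 passes from Si9 to C6. C6 now has four neighbours: O4, the fluoromethyl carbon, Si9 and the former H9. These four are all different, and the drawing gives C6 as a stereocentre with one defined configuration.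

A reaction energy is the difference between the separate, relaxed molecules of the two sides; one set of geometries, optimised at B3LYP-D3(BJ)/def2-SVP, serves both levels; electronic energies in the gas phase are used throughout. From B3LYP/def2-SVP to B3LYP-D3(BJ)/def2-SVP this step's reaction energy goes from -69.1 kcal/mol to -75.7 kcal/mol: a shift of -6.6 kcal/mol. Within the class, over 39 counted steps, the shift has its median at -6.7 kcal/mol; -8.3 kcal/mol to -5.0 kcal/mol holds eight of ten; among those counted, this step lies inside that span. Given a further step of the class, its reaction energy at B3LYP/def2-SVP less 6.7 kcal/mol stands for the one at B3LYP-D3(BJ)/def2-SVP; the margin is 1.7 kcal/mol (how far the span above reaches from its median); the margin tells how well the one level can stand in for the other in this class, not how accurate either is. Applied to this step, the rule turns -69.1 kcal/mol into -75.8 kcal/mol (less 6.7 kcal/mol); the value computed at B3LYP-D3(BJ)/def2-SVP is -75.7 kcal/mol; 0.1 kcal/mol apart, inside the margin.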